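Two bonds have to be made in `C/[CH:9]=[CH:4]/[CH:6]=[CH2:2].CC(C)OC[CH:5]=[O:7]>>CC(C)OC[C@@H:5]1[C@@H:9](C)[CH:4]=[CH:6][CH2:2][O:7]1`: C9-C5 and C2-O7. On the aldehyde, C5-O7 drops to a single bond. In the chain of four carbons, C9-C4 and C6-C2 each drop to a single bond, and C4-C6 rises to a double bond. The drawn product closes a ring of six atoms, O7, C2, C6, C4, C9 and C5, with the methyl group on C9 and the isopropoxymethyl chain on C5.

As drawn, from left to right, this step is a hetero-Diels-Alder reaction of a diene with a heterodienophile.

What has to be known about any barrier for this step? To begin with, where its structures came from. The saddle point and the minima on both sides were optimised at B3LYP-D3(BJ)/def2-SVP. At the saddle point the reacting atoms form a ring of six atoms, and the shape of the transition state is exo. Every other level named here is a single point on those geometries. Two questions stay open. How high is the barrier at each level, and how far does each value lie from the value at the level of the geometries?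

The setting, unless another is named: electronic energy, B3LYP-D3(BJ)/def2-SVP, the gas phase, with a barrier measured from the separated molecules. The starting value is a barrier of 21.4 kcal/mol above the separated molecules, in electronic energy at B3LYP-D3(BJ)/def2-SVP in the gas phase. And what separates the two ends of the step? Here the calculation has a reaction energy that comes to -26.2 kcal/mol between the separate, relaxed molecules of the two sides, in electronic energy at B3LYP-D3(BJ)/def2-SVP in the gas phase.

The next level to question keeps the basis set of the geometries. Its single point yields a barrier of 19.9 kcal/mol above the separated molecules, in electronic energy at PBE0-D3(BJ)/def2-SVP//B3LYP-D3(BJ)/def2-SVP in the gas phase. Set against the starting value, with B3LYP-D3(BJ)/def2-SVP as the reference, PBE0-D3(BJ)/def2-SVP//B3LYP-D3(BJ)/def2-SVP gives a barrier, counted from the separated molecules, that is 1.5 kcal/mol lower, in electronic energy in the gas phase. For the two ends of the step it yields a reaction energy that comes to -34.4 kcal/mol between the separate, relaxed molecules of the two sides, in electronic energy at PBE0-D3(BJ)/def2-SVP//B3LYP-D3(BJ)/def2-SVP in the gas phase.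

What happens on a different basis set? One single point brings a barrier of 23.7 kcal/mol above the separated molecules, in electronic energy at M06-2X/6-31G(d)//B3LYP-D3(BJ)/def2-SVP in the gas phase. The offset has to be stated too: with B3LYP-D3(BJ)/def2-SVP as the reference, M06-2X/6-31G(d)//B3LYP-D3(BJ)/def2-SVP gives a barrier, counted from the separated molecules, that is 2.3 kcal/mol higher, in electronic energy in the gas phase. Its figure for the ends of the step is a reaction energy that comes to -32.4 kcal/mol between the separate, relaxed molecules of the two sides, in electronic energy at M06-2X/6-31G(d)//B3LYP-D3(BJ)/def2-SVP in the gas phase.

Two levels remain, and they share a triple-zeta basis set. How do they stand? The one of them brings a barrier of 28.0 kcal/mol above the separated molecules, in electronic energy at ωB97M-V/def2-TZVP//B3LYP-D3(BJ)/def2-SVP in the gas phase. Its offset is plain: with B3LYP-D3(BJ)/def2-SVP as the reference, ωB97M-V/def2-TZVP//B3LYP-D3(BJ)/def2-SVP gives a barrier, counted from the separated molecules, that is 6.6 kcal/mol higher, in electronic energy in the gas phase. The ends of the step come out at a reaction energy that comes to -26.8 kcal/mol between the separate, relaxed molecules of the two sides, in electronic energy at ωB97M-V/def2-TZVP//B3LYP-D3(BJ)/def2-SVP in the gas phase.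

The remaining level supplies a barrier of 29.3 kcal/mol above the separated molecules, in electronic energy at ωB97X-D/def2-TZVP//B3LYP-D3(BJ)/def2-SVP in the gas phase. For the ends of the step it supplies a reaction energy that comes to -24.8 kcal/mol between the separate, relaxed molecules of the two sides, in electronic energy at ωB97X-D/def2-TZVP//B3LYP-D3(BJ)/def2-SVP in the gas phase. Its offset closes the series: with B3LYP-D3(BJ)/def2-SVP as the reference, ωB97X-D/def2-TZVP//B3LYP-D3(BJ)/def2-SVP gives a barrier, counted from the separated molecules, that is 7.9 kcal/mol higher, in electronic energy in the gas phase.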